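What sits on the reacting atoms in `CC(C)[C:5]([C-:4](C#N)[N+:1](C)=[CH2:8])=[O:3]>>CC(C)[C:5]1=[C:4](C#N)[N:1](C)[CH2:8][O:3]1`? C5 carries an isopropyl group, C4 a cyano group and N1 a methyl group, while C8 is a methylene end.

The step drawn here, read from left to right, is a ring closure of an acyl azomethine ylide to a 4-oxazoline.

What is the molecule on the left, `[CH2:8]=[N+:1](C)[C-:4](C#N)[C:5](=[O:3])C(C)C`? It is an open chain with formal charges on two neighbouring atoms: a positive one on N1 and a negative one on C4. N1 is joined to C8 by a double bond, and C5 is joined to O3 by a double bond. The carbonyl oxygen O3 and the methylene carbon C8 stand at the two ends of this chain.

What is the molecule on the right, `CC(C)[C:5]1=[C:4](C#N)[N:1](C)[CH2:8][O:3]1`? It is a ring of five atoms, O3, C5, C4, N1 and C8, with a formal charge on none of them.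

Which bonds differ between the two sides? The new bond is C8-O3, and it closes the ring. O3 has one carbon partner on the left and two on the right. No bond breaks outright. N1-C8 drops to a single bond. C5-O3 drops to a single bond. C4-C5 rises to a double bond.

In this class one molecule becomes another; for both reaction energies the reactant side's energy is taken off the product side's: a difference between the reactant and the product, each at its lowest located minimum; the level is B3LYP-D3(BJ)/def2-SVP in the gas phase, for geometries and harmonic frequencies too. The correction of this step is +1.2 kcal/mol: its reaction energy is -2.2 kcal/mol in electronic energy and -1.0 kcal/mol with zero-point energy. The correction is a change in zero-point energy, the energy that every vibration keeps even at absolute zero: as many molecules leave as entered, and what changes is how stiff the vibrations are.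

Over all 17,607 computed steps in which one molecule becomes another, whatever their class, none larger than 26 non-hydrogen atoms, 0.0 kcal/mol is the median correction, and from -0.9 kcal/mol to +1.9 kcal/mol lie four in five; without a class to go by, the rule by the count of molecules gives the estimate: the electronic reaction energy itself, with a margin of 1.9 kcal/mol.

Within the class, over 55 counted steps, the correction has its median at +1.1 kcal/mol; +0.9 kcal/mol to +1.3 kcal/mol holds four of five; this step lies inside that range. To estimate the reaction energy with zero-point energy of a further step of this class, add 1.1 kcal/mol to its electronic reaction energy and allow a margin of 0.2 kcal/mol, and at least four in five of the counted corrections lie that near the median; what the margin covers is the correction's spread, not the error of a reaction energy.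

This step by the count of molecules: -2.2 kcal/mol unchanged, against -1.0 kcal/mol from the calculation, a gap of 1.2 kcal/mol, inside the count's margin of 1.9 kcal/mol. With the class's median instead, -2.2 kcal/mol plus 1.1 kcal/mol makes -1.1 kcal/mol, 0.1 kcal/mol away from the computed -1.0 kcal/mol, inside the class's margin of 0.2 kcal/mol; the nearer estimate is the class's.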